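`CC(C)(C)c1cc[c:5](-[c:6]2[n:8][o:7][c:2](=O)[o:3]2)cn1`

Start with what you can read off the drawing. A pyridine ring carries a tert-butyl group and a five-membered ring made of two carbons, two oxygens and one nitrogen. The pyridine carbon C5 is bonded to C6. C6 in turn holds N8 and O3, N8 is bonded to O7, and O7 and O3 are both bonded to C2, which also carries a doubly bonded oxygen outside the ring. Here is the whole step: `CC(C)(C)c1cc[c:5](-[c:6]2[n:8][o:7][c:2](=O)[o:3]2)cn1>>CC(C)(C)c1cc[c:5]([N:8]=[C:6]=[O:3])cn1.O=[C:2]=[O:7]`. As drawn, from left to right, this step is a loss of carbon dioxide from a dioxazolone to an isocyanate (the Lossen type).

What has to change? C5-N8 forms, and C5-C6, N8-O7 and C2-O3 break. So C5 ends up on N8, C2 leaves with O7 as carbon dioxide, and O3 stays on C6.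

Now think as someone with only these structures in hand. The forecaster reasoned that the ring would open first. The forecaster reasoned that N8-O7 would be the weakest link. The forecaster expected C2-O3 to lengthen with it. The forecaster expected the pyridyl group to slide from C6 to N8 only once N8 had lost O7. The forecaster concluded that C2-O3 would change well before C5-C6. The forecaster inferred that the transition state would look like the reactant with a stretched ring and that it would be early. The forecaster pictured the migration happening beyond the saddle point, and it expected a path in two stages. The forecaster also thought that the pyridine ring should raise the barrier compared with an electron-rich aryl group.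

Now follow the atoms along the path. Energies are given in electronic energy at B3LYP-D3(BJ)/def2-SVP in the gas phase, unless something else is named, and a barrier is counted from the minimum at the reactant end of the path. The bond orders are of Wiberg's kind, in the IAO basis.

Look first at the ring bonds N8-O7 and C2-O3, and keep an eye on C5 as well: At 24% of the stretch of the path in which the bonds change the electronic energy at B3LYP-D3(BJ)/def2-SVP in the gas phase is 37.2 kcal/mol above the minimum at the reactant end of the path, with C5-N8 at 2.26 Å (bond order 0.06), C5-C6 at 1.51 Å (0.93), N8-O7 at 1.75 Å (0.61), C2-O3 at 1.94 Å (0.38).

Where does the transition state lie? The transition state lies at 36% of the stretch of the path in which the bonds change.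

How high is that saddle point? The calculation arrives at a barrier in electronic energy above the minimum at the reactant end of the path at ωB97M-V/def2-TZVP//B3LYP-D3(BJ)/def2-SVP in the gas phase that comes to 44.5 kcal/mol. Beside that figure stands a barrier in electronic energy above the minimum at the reactant end of the path at B3LYP-D3(BJ)/def2-SVP in the gas phase that comes to 41.8 kcal/mol. The blind forecast of 32.0 kcal/mol for the barrier in electronic energy above the minimum at the reactant end of the path at B3LYP-D3(BJ)/def2-SVP in the gas phase was 9.8 kcal/mol too low.

On the character of the saddle point, the blind forecast that the transition state would be early does not hold: the four forming and breaking bonds have made 45% of their change in bond order at the transition state, on average: by that measure (under 40% early, over 60% late) it is central; where it lies on the way, in per cent of the stretch, is another measure.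

Do the bonds change together or one after the other? The blind forecast that C2-O3 would change before C5-C6 along the path holds: along the path C5-C6 lags behind C2-O3. On the stretch itself, C2-O3 reaches half of its change at 19% of the stretch of the path in which the bonds change, and C5-C6 reaches half of its change at 62% of that stretch. You can place the nitrogen-oxygen bond as well: along the path N8-O7 changes before C5-N8.

Now turn to C5 and its two partners, N8 and C6: at 76% of the stretch of the path in which the bonds change the electronic energy at B3LYP-D3(BJ)/def2-SVP in the gas phase is 5.4 kcal/mol above the minimum at the reactant end of the path, with C5-N8 at 1.58 Å (bond order 0.77), C5-C6 at 1.78 Å (0.29), N8-O7 at 2.54 Å (0.00), C2-O3 at 2.49 Å (0.02). At 76% of that stretch the path is not yet at its end: the energy there lies 51.4 kcal/mol above the minimum at the product end of the path. The whole step comes with a reaction energy of -46.0 kcal/mol in electronic energy between the minima at the two ends of the path at B3LYP-D3(BJ)/def2-SVP in the gas phase.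

What shape does the path have? The blind forecast that the path would run in two stages does not hold: the path has a single stage.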